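`[BH3-:3][NH3+:7].N#Cc1cccc([C:9](C(F)F)=[O:5])c1>>[BH2:3][NH2:7].N#Cc1cccc([C@H:9](C(F)F)[OH:5])c1`

`[BH3-:3][NH3+:7].FC(F)[C:9](c1ccccc1Cl)=[O:5]>>[BH2:3][NH2:7].FC(F)[C@H:9](c1ccccc1Cl)[OH:5]`

The pair shown is made of two reactions of a single class: from left to right as drawn, a transfer of two hydrogens from an amine borane to a carbonyl group each time.

Same in both members: the left-hand side holds the amine borane `[BH3-][NH3+]` beside a ketone whose carbonyl carbon C9 is double-bonded to O5 and carries a difluoromethyl group, and the right-hand side holds `BN` beside a secondary alcohol. The ketone is `N#Cc1cccc(C(=O)C(F)F)c1` in the 3-cyanophenyl member and `O=C(c1ccccc1Cl)C(F)F` in the 2-chlorophenyl member; the alcohol is `N#Cc1cccc([C@@H](O)C(F)F)c1` in the 3-cyanophenyl member and `O[C@@H](c1ccccc1Cl)C(F)F` in the 2-chlorophenyl member.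

Two bonds are new on the right-hand side, H7-O5 and H3-C9. Two are gone, H7-N7 and B3-H3. C9-O5 drops to a single bond, leaving O5 as a hydroxyl oxygen. B3 and N7 are drawn with formal charges on the left-hand side, minus on boron and plus on nitrogen, and with none on the right-hand side. C9 carries a stereo mark on the right-hand side, with four different groups on it.

The one group that changes between the members is the aryl ring, bonded directly to C9 on both sides: C9 is an atom whose bonds change. In the 3-cyanophenyl member the cyano group stands on a ring carbon two ring bonds off from the ring carbon bonded to C9. In the 2-chlorophenyl member the chlorine stands on the ring carbon next to that one. Cyano and chlorine are each further off, with no changing bond on the ring.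

Reactants and products keep the structures optimised at B3LYP-D3(BJ)/def2-SVP, where their harmonic frequencies are computed as well; lower means further towards the negative; at 1.0 kcal/mol or less apart, two reaction energies are too close to call; only the kind of energy changes; level and medium stay B3LYP-D3(BJ)/def2-SVP and the gas phase; for both members the reaction energy is taken between the separate, relaxed molecules of the two sides, right-hand side less left-hand side; in the zero-point-corrected energy each molecule's electronic energy is raised by the zero-point energy of its harmonic vibrations. Taken in electronic energy, the reaction energy is -23.9 kcal/mol in the 3-cyanophenyl member's case and -27.6 kcal/mol in the 2-chlorophenyl member's; the difference comes to 3.7 kcal/mol, and the lower value belongs to the 2-chlorophenyl member. In the zero-point-corrected energy, -22.7 kcal/mol is computed as the reaction energy of the 3-cyanophenyl member, -26.2 kcal/mol as that of the 2-chlorophenyl member; the difference comes to 3.5 kcal/mol, and the lower value belongs to the 2-chlorophenyl member. Run the 2-chlorophenyl member's reaction forwards and the 3-cyanophenyl member's backwards, on paper: the energy of that exchange is the 2-chlorophenyl member's reaction energy less the 3-cyanophenyl member's. The shifts from electronic energy to the zero-point-corrected energy are +1.2 kcal/mol (the 3-cyanophenyl member) and +1.4 kcal/mol (the 2-chlorophenyl member): the difference goes from -3.7 kcal/mol to -3.5 kcal/mol, a change of 0.2 kcal/mol. For this class the count runs over 271 pairs, which draw on 249 reactions: this change of the kind of energy shifts a reaction energy by 1.5 kcal/mol and the difference within a pair by 0.2 kcal/mol, median sizes; in eight pairs out of ten the difference changes by at most 0.4 kcal/mol; a lower member can be named in electronic energy in 198 pairs: in the zero-point-corrected energy the same member is lower in 186, the other in none, and the call is too close in 12; this pair was itself counted. Given a further pair from this class, take the difference as it stands in electronic energy and use that value in the zero-point-corrected energy: eight pairs out of ten stay within 0.4 kcal/mol; the ranking is kept in 186 of 198 ranked pairs; single reaction energies are shifted at least twice as much, 1.5 kcal/mol against 0.2 kcal/mol in the median; whether the harmonic treatment is right in itself, these counts do not say. For this pair the rule is off by 0.2 kcal/mol, a miss within the 0.4 kcal/mol that covers eight pairs in ten; and the 2-chlorophenyl member keeps the lower reaction energy from electronic energy to the zero-point-corrected energy.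

How often such an estimate holds was counted on some computed cases of the class; for further cases it may hold less often.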